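Two bonds have to be made in the reaction `C/[N+:4]([CH2-:3])=[CH:2]\C#N.C[Se][CH:6]=[CH2:1]>>C[Se][C@@H:6]1[CH2:3][N:4](C)[C@@H:2](C#N)[CH2:1]1`: C2-C1 and C3-C6. The drawn structures show no bond broken outright, and C1-C6 drops to a single bond. The three-atom part of the ylide `[CH2-:3]/[N+:4](C)=[CH:2]/C#N` runs from C3, a methylene end with a formal negative charge, through N4, which bears a methyl group and a formal positive charge, to C2, which bears a hydrogen and the cyano group and stands double-bonded to N4. The alkene `[CH2:1]=[CH:6][Se]C` offers two carbons: C1 is a terminal methylene, and C6 carries the methylselanyl group through its selenium. Each end of the three-atom part meets one alkene carbon: C2 binds C1, and C3 binds C6. The carbon with the cyano group is therefore joined to the terminal methylene, and the carbon with the selenium is joined to the methylene end of the ylide. The product `C[Se][C@H:6]1[CH2:1][C@H:2](C#N)[N:4](C)[CH2:3]1` is a five-membered ring of one nitrogen and four carbons. In that ring C1 is a methylene between C2 and C6, C3 is a methylene between C6 and N4, and C2 and C6 are stereocentres. N4 has three single bonds as drawn, and the drawn product bears no formal charge. The saddle point of this step has the exo shape. How high does it stand above the complex of the two molecules?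

Energies are electronic, at B3LYP-D3(BJ)/def2-SVP; the barrier is counted from the complex of the two partners; each number in a solvent rests on single points at the gas-phase geometries and is set against the gas phase; 0.5 kcal/mol or less counts as about the same. For this step the calculation arrives at a barrier of 4.7 kcal/mol in the gas phase. The cyano group stays on C2 and the methylselanyl group stays on C6 in every drawn structure. In the conductor-like model acetonitrile raises the barrier by 1.0 kcal/mol and toluene raises it by 0.5 kcal/mol: the second counts as about the same as in the gas phase. The methyl group stays on N4 as well. In SMD acetonitrile raises the barrier by 0.9 kcal/mol and toluene raises it by 0.4 kcal/mol: the second counts as about the same as in the gas phase. The conductor-like model and SMD lie within 0.5 kcal/mol of each other in the barrier, for each solvent. By charge is meant the IAO charge. The labelled atoms are C1 and C6 of the alkene and C2, C3 and N4 of the ylide, and at them C2-C1 and C3-C6 form while C1-C6 drops to a single bond. At the transition state the labelled atoms bear 0.16 e less charge, signs aside, than at the reactant end of the path. Take 100 steps computed alike whose labelled atoms bear over 0.10 e less charge, signs aside, at the transition state: acetonitrile in the conductor-like model lowers the barrier in 31 of them, leaves it about the same in 36 and raises it in 33; this step is among the 33 with the higher barrier; in SMD acetonitrile raises this step's barrier.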